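Look at `CS[C:4](=[S:7])[O:9][CH2:6][C@H:2](C)c1ccccc1>>CS[C:4]([SH:7])=[O:9].C[C:2](c1ccccc1)=[CH2:6]` and name the bonds that have to be made and broken. As drawn, from left to right, this step is a Chugaev elimination. Which bonds are they, then? H2-S7 forms, H2-C2 breaks and C6-O9 breaks: you have one bond to make and two to break.

What do you have in the reactant? It is a single neutral molecule, and you can walk along it from one end to the other. Start at C4. This carbon carries three groups: S7 by a double bond, O9 by a single bond, and a methylthio group by a single bond. O9 is bonded to C6, a methylene carbon, and C6 is bonded to C2. C2 is the stereocentre as drawn, and it bears a methyl group, a phenyl group, C6 and the hydrogen H2.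

How many atoms are in play? Six: S7, C4, O9, C6, C2 and H2. Go along the chain from S7 and you pass C4, O9, C6 and C2 on the way to H2. At the saddle point these reacting atoms form a ring of six atoms. The phenyl group, the methyl group on C2 and the methylthio group stand outside that ring.

What do you get? Two molecules. One is `[CH2:6]=[C:2](C)c1ccccc1`: C2-C6 rises to a double bond, C2 keeps its methyl and phenyl groups, and the stereocentre is gone. The other is `CS[C:4](=[O:9])[SH:7]`: O9-C4 rises to a double bond, C4-S7 drops to a single bond, and S7 now bears the former H2, with the methylthio group still on C4.

Counted from the reactant at its lowest located minimum: electronic energies, gas phase, geometries from B3LYP-D3(BJ)/def2-SVP throughout. +5.5 kcal/mol: by so much this step's barrier moves from B3LYP-D3(BJ)/def2-SVP, 37.9 kcal/mol, to ωB97M-V/def2-TZVP, 43.4 kcal/mol. In its class, 94 steps computed alike, the same change comes to +6.1 kcal/mol in the median and to between +5.3 kcal/mol and +7.6 kcal/mol in eight of ten: this step lies inside that span. What to allow for on a next step of this class computed alike: 1.5 kcal/mol around the barrier at B3LYP-D3(BJ)/def2-SVP with the class's median added, as in eight of ten or more of these steps. On this step itself 37.9 kcal/mol with the median added gives 44.0 kcal/mol, 0.6 kcal/mol from the 43.4 kcal/mol at ωB97M-V/def2-TZVP: within that allowance; without the median added the miss is 5.5 kcal/mol; this step is itself among the 94 steps counted.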